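`C[Si](C)(C)C[C:4]1=[CH:8][CH:6]=[CH:2][C@H:3]1[SiH3:9]>>C[Si](C)(C)C[C@:4]1([SiH3:9])[CH:8]=[CH:6][CH:2]=[CH:3]1`

`F[C:4]1=[CH:8][CH:6]=[CH:2][C@H:3]1[SiH3:9]>>F[C@:4]1([SiH3:9])[CH:8]=[CH:6][CH:2]=[CH:3]1`

As drawn, from left to right, either reaction is a [1,5]-sigmatropic shift of a silyl group around a cyclopentadiene ring.

Both reactions share the same ring skeleton and the same migrating silyl group. Each reactant is a cyclopentadiene, a five-membered carbon ring with two double bonds and one saturated carbon. That saturated carbon is C3, which bears a hydrogen and the silyl group, with Si9 as its silicon. The ring runs C3, C4, C8, C6, C2 and back to C3, with double bonds at C4-C8 and C6-C2. In each reaction, Si9-C4 forms and Si9-C3 breaks, which moves the silyl group to the adjacent ring carbon. Within the ring, C3-C2 rises to a double bond and C8-C6 rises to a double bond; C4-C8 drops to a single bond and C6-C2 drops to a single bond. The one group that differs stands on C4, an atom that gains a bond and lies next to C3. The (trimethylsilyl)methyl member has a (trimethylsilyl)methyl group there, attached through its methylene carbon; the fluoro member has a fluorine atom. Each product is a cyclopentadiene with C4 as its saturated carbon, bearing the silyl group and the group of its member, and with double bonds at C8-C6 and C3-C2.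

Every barrier below is computed at B3LYP-D3(BJ)/def2-SVP in the gas phase; gaps of 1.0 kcal/mol or less are left uncalled; the zero of both barriers is the reactant at its lowest located minimum; each structure is optimised at B3LYP-D3(BJ)/def2-SVP, and the harmonic frequencies are computed on it at the same level; the free energies are for 298.15 K, each molecule taken as an ideal gas at 1 atm.

The (trimethylsilyl)methyl member's barrier stands at 14.9 kcal/mol and the fluoro member's at 19.8 kcal/mol in electronic energy; the gap is 4.9 kcal/mol, and the lower barrier is the (trimethylsilyl)methyl member's.

In free energy the barrier is 15.5 kcal/mol for the (trimethylsilyl)methyl member and 20.1 kcal/mol for the fluoro member, a gap of 4.6 kcal/mol with the (trimethylsilyl)methyl member as the lower.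

The (trimethylsilyl)methyl member's barrier moves by +0.6 kcal/mol from electronic energy to free energy, the fluoro member's by +0.3 kcal/mol: the gap (the fluoro member's barrier less the (trimethylsilyl)methyl member's) goes from +4.9 kcal/mol to +4.6 kcal/mol and so moves by 0.3 kcal/mol.

Taking the counted pairs of the class together, 132 pairs of 107 reactions, barriers move by 0.5 kcal/mol in the median, gaps by 0.3 kcal/mol, each taken without its sign; in eight of ten pairs the gap moves by 0.6 kcal/mol at most; where the gap is called in electronic energy, in 98 pairs, the order holds in free energy in 93, turns in none and is too close to call in 5; this pair is among those counted.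

When a further pair of the class is taken up, take the gap in electronic energy as the estimate of the gap in free energy, usually to within 0.6 kcal/mol; the barriers themselves move somewhat further: 0.5 kcal/mol in the median against 0.3 kcal/mol, less than twice as far; what is counted is what the change of the kind of energy does to a pair's gap, not the error of the harmonic treatment.

This pair's own move of the gap, 0.3 kcal/mol, lies within the 0.6 kcal/mol that covers eight cases of ten; the pair's order holds: the (trimethylsilyl)methyl member has the lower barrier in electronic energy and in free energy.

How often such an estimate holds was counted on some computed cases of the class; for further cases it may hold less often.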